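Let us begin with what sits on the reacting atoms. On the left of the board we have the ketene `CC(C)[C:9](C)=[C:1]=O`. Its central carbon C1 carries the oxygen, and its terminal carbon C9 carries a methyl group and an isopropyl group. Beside it we draw the aldehyde `CC[CH:8]=[O:6]`, where C8 carries an ethyl group and a hydrogen and is double-bonded to O6. On the right stands the product `CC[C@H:8]1[O:6][C:1](=O)[C@@:9]1(C)C(C)C`, which has a four-membered ring. Reading around that ring, C1 is bonded to O6 and to C9, C9 is bonded to C8, and C8 is bonded to O6. C1 keeps its other oxygen as a carbonyl group. Two bonds form, C9-C8 and C1-O6. C9-C1 drops to a single bond, and so does C8-O6. Let us keep those four bonds in view.

Now, before any numbers, let us hear how a forecaster reasoned from these drawings alone. The forecaster reasoned that C1 would be the electrophilic centre and that a lone pair of O6 would attack it. That contact should need little reorganisation, so C1-O6 should form first. The forecaster expected C9-C8 to lag, since both of its carbons would have to pyramidalise. No intermediate should appear, so the forecaster concluded that one transition state would serve. The forecaster pictured two stages through that one saddle, a carbon-oxygen phase and then a carbon-carbon closure. The forecaster judged that the transition state would sit in the middle of the path. The forecaster argued that a weakly nucleophilic aldehyde and the two alkyl groups on C9 would set the height of the barrier, and it guessed a figure for that height.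

We need two conventions on the board before we walk the path. For the energies, what follows is electronic energy at B3LYP-D3(BJ)/def2-SVP in the gas phase wherever nothing else is named, with each barrier counted from the complex of the two partners. For the bonds, the bond orders are of Wiberg's kind, in the IAO basis.

We start at the reactant end and look at the two contacts that become ring bonds: At 2% of the stretch of the path in which the bonds change the electronic energy at B3LYP-D3(BJ)/def2-SVP in the gas phase is 16.7 kcal/mol above the complex of the two partners, with C9-C8 at 2.79 Å (bond order 0.04), C1-O6 at 2.23 Å (0.09).

Now we move up to the saddle point. How high does it stand? The calculation places it at a barrier of 28.4 kcal/mol in electronic energy above the complex of the two partners at B3LYP-D3(BJ)/def2-SVP in the gas phase. Right beside that we write a barrier of 30.7 kcal/mol in electronic energy above the complex of the two partners at ωB97M-V/def2-TZVP//B3LYP-D3(BJ)/def2-SVP in the gas phase. The height: the blind forecast of 30.0 kcal/mol for the barrier in electronic energy above the complex of the two partners at B3LYP-D3(BJ)/def2-SVP in the gas phase came out 1.6 kcal/mol too high, which counts as a hit.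

Where along the path does that saddle lie? The transition state comes at 29% of the stretch of the path in which the bonds change. The blind forecast that the transition state would be central does not hold: judged by how far the bond changes have come, the transition state is early.

Our next question concerns the two new ring bonds. Do they change together, or one after the other? Each has its own midpoint to mark on the board. C1-O6 reaches half of its change at 31% of the stretch of the path in which the bonds change, and C9-C8 reaches half of its change at 42% of that stretch. The blind forecast that C1-O6 would change before C9-C8 along the path has the numbers leaning in its favour: they put C1-O6 ahead, though not by enough on every measure for a firm call.

Let us step back and take in the whole curve. For its shape, the forecast that the path would run in two stages does not hold: the path runs in one stage.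

We finish at the product end, with the same two ring bonds on the board: at 98% of the stretch of the path in which the bonds change the electronic energy at B3LYP-D3(BJ)/def2-SVP in the gas phase is 8.5 kcal/mol below the complex of the two partners, with C9-C8 at 1.62 Å (bond order 0.91), C1-O6 at 1.37 Å (1.00).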